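For the step `C1CCC(/[CH:2]=[CH:7]\[CH2:6][O:8][C:4]#[N:5])C1>>C1CCC([C@@H:2]([N:5]=[C:4]=[O:8])[CH:7]=[CH2:6])C1`, how high is the barrier, how long are the two changing bonds at the transition state, and where on the path does that transition state lie?

The forecaster reasoned that an isocyanate should be far more stable than a cyanate. It argued that the strong carbon-oxygen double bond of the cumulated unit should outweigh the weak ester-type single bond of the reactant.

As drawn, from left to right, this step is a [3,3]-sigmatropic rearrangement of an allylic cyanate or thiocyanate to an isocyanate or isothiocyanate.

In the reactant, O8 ties the cyano carbon C4 to the methylene end C6 of the allyl unit, and C2 at the far end bears the cyclopentane ring. C4 carries a triple bond to N5. In the product, C2 bears N5, the cyclopentane ring and C7, and C7 is joined by a double bond to C6. Reading across the arrow, N5-C2 forms and O8-C6 breaks in the same step, while C6-C7 rises to a double bond, C7-C2 drops to a single bond, N5-C4 drops to a double bond and C4-O8 rises to a double bond. The reacting atoms C2, C7, C6, O8, C4 and N5 form a ring of six atoms at the transition state.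

The forecaster expected the cyclopentyl group on C2 to donate electron density into the allyl fragment. That donation should ease the departure of the oxygen and lower the barrier somewhat. The forecaster inferred a value for the barrier from these points. The forecaster reasoned that cleavage at the weak carbon-oxygen link should run slightly ahead of bond formation at the more distant nitrogen. It expected the forming N5-C2 bond to be somewhat longer than the breaking O8-C6 bond at the transition state. The forecaster argued that a strongly downhill shift should reach its transition state before the midpoint. It reasoned that the geometry of a six-centre ring should still need both partial bonds well developed. It concluded that the transition state should sit near the middle of the path.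

The saddle point of the calculation has a single imaginary frequency of 274i cm-1. The path runs in one stage. In that mode, N5-C2 makes up 40% of the stretching of the two forming and breaking bonds in the imaginary mode, and O8-C6 makes up 60% of the stretching of the two forming and breaking bonds in the imaginary mode.

The energies come next. Unless something else is named, barriers are counted from the minimum at the reactant end of the path and given in electronic energy, in the gas phase, at ωB97M-V/def2-TZVP//B3LYP-D3(BJ)/def2-SVP. The step as a whole comes out with a reaction energy of -25.2 kcal/mol between the minima at the two ends of the path, in electronic energy at ωB97M-V/def2-TZVP//B3LYP-D3(BJ)/def2-SVP in the gas phase. The climb to the saddle point is a barrier that comes to 19.0 kcal/mol above the minimum at the reactant end of the path, in electronic energy at ωB97M-V/def2-TZVP//B3LYP-D3(BJ)/def2-SVP in the gas phase. The blind forecast of 21.0 kcal/mol for the barrier in electronic energy above the minimum at the reactant end of the path at ωB97M-V/def2-TZVP//B3LYP-D3(BJ)/def2-SVP in the gas phase lies 2.0 kcal/mol over the calculated value and counts as a hit.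

How long are the two bonds at that point? The new bond ends with N5-C2 at 1.45 Å at the product end of the path, and the optimised saddle point has N5-C2 at 2.52 Å at the transition state. The forecast of 2.25 Å for N5-C2 is 0.27 Å shorter than the calculated value. The breaking bond starts with O8-C6 at 1.48 Å at the reactant end of the path, and the computed structure has O8-C6 at 2.04 Å at the transition state. The forecast of 2.00 Å for O8-C6 is 0.04 Å shorter than the calculated value and counts as a hit.

How far has each bond come in electronic terms? By bond order is meant the Wiberg bond order in the IAO basis, by charge the IAO charge, at B3LYP-D3(BJ)/def2-SVP. The two bonds of the drawn change appear as N5-C2 with a bond order of 0.15 at the transition state and O8-C6 with a bond order of 0.34. Along the allyl unit the same structure has C6-C7 with a bond order of 1.42 and C7-C2 with a bond order of 1.52. In the cyanate unit it has C4-O8 with a bond order of 1.51 and N5-C4 with a bond order of 2.40. Counted as progress, N5-C2 stands at 16% of its change in bond order, and O8-C6 stands at 60% of its change in bond order. On average the two forming and breaking bonds stand at 38% of their change in bond order. The blind forecast that the transition state would be central does not hold: the transition state is early.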